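What bonds have to be made and broken in `C/[N:2]=[N+:3](\C)[N-:4]c1c(F)c(F)c(F)c(F)c1F.Br[C:6]#[CH:1]>>C[N:2]1[N:3](C)[N:4](c2c(F)c(F)c(F)c(F)c2F)[CH:1]=[C:6]1Br`, and what becomes of its barrier when the calculation changes?

Two bonds have to be made, N2-C6 and N4-C1. Alongside them, N2-N3 drops to a single bond and C6-C1 drops to a double bond. As drawn, from left to right, this step is a 1,3-dipolar cycloaddition of an azimine to an alkyne.

Let us take the two molecules in turn, reading them as drawn. The azimine is a chain of three nitrogen atoms, N2, N3 and N4. N2 carries a methyl group and is joined to N3 by a double bond. N3, the middle atom, carries the second methyl group and a formal positive charge. N4 carries a formal negative charge and a pentafluorophenyl ring, a six-membered carbon ring with fluorine on each of its five other carbon atoms. N3-N4 is drawn as a single bond here and in the product. The partner is bromoacetylene, a two-carbon alkyne: C6 carries the bromine, C1 carries the hydrogen, and a triple bond joins them.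

The two ends of the chain meet the two ends of the alkyne: N2 meets the bromine-bearing C6, and N4 meets the hydrogen-bearing C1. Nothing is broken outright as drawn, and every atom of both molecules stays in the product. At the saddle point the reacting atoms form a ring of five atoms.

The product holds a new five-membered ring of three nitrogen atoms and two carbon atoms: N2 now bears its methyl group and C6, N4 bears its pentafluorophenyl ring and C1, and the formal charges on N3 and N4 are gone.

The geometries come from B3LYP-D3(BJ)/def2-SVP; the barriers, electronic energies in the gas phase, count from the separated molecules. From B3LYP-D3(BJ)/def2-SVP to B3LYP-D3(BJ)/def2-TZVP this step's barrier goes from 9.0 kcal/mol to 14.5 kcal/mol: by +5.5 kcal/mol. Of its class 255 steps are computed alike: for them that move has a median of +5.2 kcal/mol, and eight of ten lie between +3.7 kcal/mol and +6.3 kcal/mol: this step lies inside that span. A next step of this class computed alike: its barrier at B3LYP-D3(BJ)/def2-SVP plus the class's median, give or take 1.5 kcal/mol, is what to expect at B3LYP-D3(BJ)/def2-TZVP: it held in eight of ten or more of these steps. Tried on this step: 14.2 kcal/mol expected, 14.5 kcal/mol found at B3LYP-D3(BJ)/def2-TZVP: off by 0.3 kcal/mol, inside the allowance.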